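Start with what sits around the reacting atoms in `C=[C:9](/[CH:8]=[CH:7]\O)[CH:3](N)[NH2:2]`. C3 carries two amino groups and is joined to C9, the inner carbon of a diene. One of those nitrogens, N2, holds the hydrogen H2. C9 also bears a terminal methylene group and is linked through C8 to C7, and C7 carries a hydroxyl group. The products are an amidine, `[H]/[N:2]=[CH:3]\N`, and an allenyl alcohol, `C=[C:9]=[CH:8][CH2:7]O`.

The bookkeeping is quickly done from the drawings. H2 leaves nitrogen, so N2-H2 breaks, and it lands on the carbon that carries the hydroxyl group, so C7-H2 forms. The link between the two fragments, C3-C9, breaks. Around these changes, C3-N2 rises to a double bond, C9-C8 rises to a double bond, and C7-C8 drops to a single bond. At the saddle point the reacting atoms H2, N2, C3, C9, C8 and C7 form a ring of six atoms.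

The saddle point and the minima on both sides of it were optimised at B3LYP-D3(BJ)/def2-SVP, and the other levels were then applied as single points on those same structures. For a chemist reading a barrier in a paper, this leaves practical questions. How high is the climb for this fragmentation? What does each of the other levels give for it? How many kilocalories lie between each of them and the level of the geometries?

A word on conventions comes before any number: barriers are counted from the minimum at the reactant end of the path; unless something else is named they are given in electronic energy, in the gas phase, at B3LYP-D3(BJ)/def2-SVP.

For the climb itself, with the saddle point and the minima on both sides kept as optimised at B3LYP-D3(BJ)/def2-SVP, the barrier in electronic energy above the minimum at the reactant end of the path in the gas phase comes to 54.1 kcal/mol at B3LYP-D3(BJ)/def2-SVP, 60.9 kcal/mol at M06-2X/def2-TZVP and 62.9 kcal/mol at ωB97M-V/def2-TZVP.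

The reaction energies come next, in the same order of levels. The geometry's own level yields an 18.3 kcal/mol reaction energy in electronic energy between the minima at the two ends of the path at B3LYP-D3(BJ)/def2-SVP in the gas phase. The next level in line returns a 19.2 kcal/mol reaction energy in electronic energy between the minima at the two ends of the path at M06-2X/def2-TZVP//B3LYP-D3(BJ)/def2-SVP in the gas phase. The third arrives at a 19.7 kcal/mol reaction energy in electronic energy between the minima at the two ends of the path at ωB97M-V/def2-TZVP//B3LYP-D3(BJ)/def2-SVP in the gas phase.

Now the shifts in the barrier. Set against B3LYP-D3(BJ)/def2-SVP, M06-2X/def2-TZVP//B3LYP-D3(BJ)/def2-SVP raises the barrier, counted from the minimum at the reactant end of the path, by 6.8 kcal/mol, both in electronic energy in the gas phase. Set against B3LYP-D3(BJ)/def2-SVP, ωB97M-V/def2-TZVP//B3LYP-D3(BJ)/def2-SVP raises the barrier, counted from the minimum at the reactant end of the path, by 8.8 kcal/mol, both in electronic energy in the gas phase.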